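Structures first: `CC(=O)[CH:8]=[N+:2]=[N-:5].CCC/[CH:6]=[CH:1]/C>>CCC[C@@H:6]1[C@H:8](C(C)=O)[N:2]=[N:5][C@H:1]1C`.

The forecaster thought of C8, N2 and N5 as one three-atom unit that would close across the double bond between C6 and C1. I take that as my starting point.

As drawn, from left to right, this step is a 1,3-dipolar cycloaddition of a diazo compound to an alkene.

Partner A is `CC(=O)[CH:8]=[N+:2]=[N-:5]`, which bears N2, N5 and C8, and partner B is `C/[CH:1]=[CH:6]/CCC`, which bears C1 and C6.

Now I read the drawing, one molecule at a time. C8 carries an acetyl group and one hydrogen. It is bonded to N2, and N2 is bonded to N5. In the alkene, C1 carries a methyl group and C6 carries a propyl group. Which bonds must change? Two bonds form: C8-C6 and N5-C1. In the product C6 is joined to C8, C8 to N2, N2 to N5, N5 to C1, and C1 to C6, so a ring of five atoms closes. C8-N2 drops to a single bond. C6-C1 drops to a single bond. That settles the connectivity, and I move on to the reasoning about the barrier.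

The forecaster reasoned that the acetyl group on C8 would lower the empty orbital of partner A. It reasoned that the filled orbital of partner B would donate into that empty orbital. The forecaster thought that an alkene with only alkyl groups should be a modest donor. The forecaster guessed a figure for the barrier from that.

Next, the two new bonds. The forecaster reasoned that the acetyl group would weaken the nucleophilic character of C8 and make N5 more electrophilic. The forecaster concluded that the two new bonds should be about equally advanced. The forecaster expected N5-C1 to be slightly longer than C8-C6. The forecaster guessed a length for each of them.

Last, the look of the saddle point. The forecaster pictured a ring not yet puckered and an alkene only starting to bend. The forecaster concluded that the transition state would be central.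

I have those commitments in front of me. Now I go to the calculation, one item at a time. Energies need a frame, and I fix it now: unless something else is named, an energy here is an electronic energy at ωB97M-V/def2-TZVP on geometries from B3LYP-D3(BJ)/def2-SVP in the gas phase and a barrier is counted from the separated molecules.

How high is the climb? The computed path shows a barrier that comes to 20.5 kcal/mol in electronic energy above the separated molecules at ωB97M-V/def2-TZVP//B3LYP-D3(BJ)/def2-SVP in the gas phase. The blind forecast of 20.0 kcal/mol for the barrier in electronic energy above the separated molecules at ωB97M-V/def2-TZVP//B3LYP-D3(BJ)/def2-SVP in the gas phase was 0.5 kcal/mol too low, which counts as a hit.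

I want the balance of the step as well. From one side of the arrow to the other, the calculation arrives at a -31.5 kcal/mol reaction energy in electronic energy between the separate, relaxed molecules of the two sides at ωB97M-V/def2-TZVP//B3LYP-D3(BJ)/def2-SVP in the gas phase.

Now the orbitals of the two molecules. I start with the diazo side, which has the HOMO of partner A at -6.9 eV at B3LYP-D3(BJ)/def2-SVP and the LUMO of partner A at -2.2 eV at B3LYP-D3(BJ)/def2-SVP. The alkene side has the HOMO of partner B at -6.6 eV at B3LYP-D3(BJ)/def2-SVP and the LUMO of partner B at 0.6 eV at B3LYP-D3(BJ)/def2-SVP. I set the two pairings side by side. The gap from the HOMO of partner B to the LUMO of partner A at B3LYP-D3(BJ)/def2-SVP, 4.4 eV, is smaller than the gap from the HOMO of partner A to the LUMO of partner B at B3LYP-D3(BJ)/def2-SVP, 7.5 eV.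

On to the geometry. The transition state I look at is the one with the acetyl carbonyl group s-trans to the C8-N2 double bond. I take the carbon-carbon contact next, and the optimised structure has C8-C6 at 2.26 Å at the transition state. The forecast of 2.28 Å for C8-C6 was 0.02 Å too long, which counts as a hit.

The contact at the other end of the alkene is the next thing I check. There the structure has N5-C1 at 2.16 Å. The forecast of 2.38 Å for N5-C1 was 0.22 Å too long. The guess that N5-C1 would be slightly longer than C8-C6 does not hold: it comes out shorter.

For scale I compare the closed ring, which has C8-C6 at 1.55 Å at the product end of the path and N5-C1 at 1.49 Å.

Lengths are one measure, and I want a second one. Here by bond order is meant the Wiberg bond order in the IAO basis, by charge the IAO charge, at B3LYP-D3(BJ)/def2-SVP. I begin with the bonds present from the start. The structure has C8-N2 with a bond order of 1.21 at the transition state, C6-C1 with a bond order of 1.51 and N2-N5 with a bond order of 2.25.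

Then the new bonds. The bond order of C8-C6 at the transition state, 0.35, and that of N5-C1, 0.35, are about the same. At the transition state, N5-C1 and C8-C6 are about equally far along. Along the path C8-C6 and N5-C1 change together, and along the path the bonds change in one stage. On average the two forming bonds stand at 36% of their change in bond order at the transition state.

Where along the path does the saddle point stand? The blind forecast that the transition state would be central does not hold: the saddle point is early.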